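The groups on the reacting atoms can be read straight off the drawing: `C[N:8]=[N+:4]=[N-:1].CC(=O)O[CH:5]=[C:7](C)C>>CC(=O)O[C@@H:5]1[N:8](C)[N:4]=[N:1][C:7]1(C)C`. As drawn, from left to right, this step is a 1,3-dipolar cycloaddition of an azide to an alkene.

What does the azide carry? This molecule is methyl azide, a chain of three nitrogens. N8 bears the methyl group, N4 in the middle carries the formal positive charge, and the end atom N1 carries the formal negative charge and bears no substituent.

What does the alkene carry? This partner is an alkenyl acetate, with its double bond between C5 and C7. C5 bears one hydrogen and the single-bonded oxygen of the acetate group, while C7 bears two methyl groups and no hydrogen.

Which atoms join? The methyl-bearing nitrogen N8 bonds to the acetate-bearing carbon C5, and N1 bonds to the dimethyl carbon C7. N8-C5 and N1-C7 are the two new bonds. C5-C7 drops to a single bond, and N8-N4 drops to a single bond.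

What does the product hold? It is a five-membered ring of C5, N8, N4, N1 and C7, with no formal charges. C5 now bears four different groups, and the drawing fixes its configuration.

Barriers are heights above the separated molecules; nothing was optimised in a solvent model: the gas-phase geometries are kept, and the energy in such a model is computed on them as they are; the barriers told here are electronic energies, all at B3LYP-D3(BJ)/def2-SVP. From the gas phase to a conductor-like polarizable continuum model of toluene this step's barrier goes from 13.7 kcal/mol to 15.1 kcal/mol: a change of +1.4 kcal/mol. Looking at all 759 counted steps of this class, the same change of medium shifts the barrier by +0.9 kcal/mol in the median, and by +0.4 kcal/mol to +1.6 kcal/mol in eight of ten; this step belongs to those counted and lies within that span. With a further step of the class in view, add 0.9 kcal/mol to the value in the gas phase, and the result estimates that step's barrier in the conductor-like model of toluene, plus or minus 0.7 kcal/mol (so far does the span reach from its median); what the margin covers is the shift's spread among the counted steps, not a model's error; more than half of the median shift is margin here (0.7 kcal/mol of 0.9 kcal/mol): the direction carries to a further step, the size much less so. Carried out on this step, the rule gives 13.7 kcal/mol plus 0.9 kcal/mol, that is 14.6 kcal/mol, while the conductor-like model of toluene gives 15.1 kcal/mol; the gap, 0.5 kcal/mol, lies inside the margin; with nothing added the gap would be 1.4 kcal/mol.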